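What barrier does the step `C[C@@H:6]([C:4](O)=[O:8])[NH:3]N>>C[C@H:6]1[O:8][C@@:4]1(O)[NH:3]N` have in two kinds of calculation, where does this step stand among its class, and what allowance belongs to a next step of that class?

The reactant `C[C@H:6]([NH:3]N)[C:4](=[O:8])O` carries four substituents on C6: a methyl group, a hydrogen, the nitrogen N3 and the acid carbon C4. C4 bears a hydroxyl group and the oxygen O8, which is drawn with a double bond to it. N3 bears one hydrogen and a terminal amino nitrogen. The molecule is thus a propanoic acid with a hydrazinyl group on its second carbon, and the two carbons C4 and C6 stand next to each other.

What is called its class here: steps of two public data sets, computed anew, whose bonds form, break and change in order between the same elements and in the same pattern as this one's.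

Four bonds change, all among N3, C4, C6 and O8. Two bonds form: N3-C4 and C6-O8. One bond breaks: C6-N3 is lost. The fourth change is one of order: C4-O8 drops to a single bond. The carbon-carbon bond between the acid carbon and the carbon with the methyl group is drawn on both sides of the arrow, and so is the nitrogen-nitrogen bond. The hydroxyl group stays on C4, and the methyl group and the hydrogen stay on C6. At the saddle point the reacting atoms form a ring of four atoms.

The product `C[C@H:6]1[O:8][C@@:4]1(O)[NH:3]N` is an isomer of the reactant with a new three-membered ring, an oxirane made of C4, C6 and O8. C4 now bears the hydroxyl group and N3 in addition to its two ring bonds, and it is a stereocentre as drawn. C6 bears O8 in place of N3.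

Barriers from the minimum at the reactant end of the path, in electronic energy, in the gas phase, on geometries optimised at B3LYP-D3(BJ)/def2-SVP. Between B3LYP/def2-SVP and B3LYP-D3(BJ)/def2-SVP this step's barrier moves by +0.3 kcal/mol: from 77.4 kcal/mol to 77.7 kcal/mol. Eight of ten of the 96 steps of its class computed alike show a move between -1.0 kcal/mol and +0.2 kcal/mol, with a median of -0.3 kcal/mol: this step lies over the upper end of that span. A small median move, -0.3 kcal/mol: what counts on a next step of this class computed alike is the allowance, 0.7 kcal/mol around the barrier at B3LYP/def2-SVP with the median added: it held in eight of ten or more of these steps. For this step the sum is 77.1 kcal/mol and the barrier at B3LYP-D3(BJ)/def2-SVP 77.7 kcal/mol: 0.6 kcal/mol apart, within the allowance; the allowance is the longer of the span's two sides, so a step beyond the span's nearer end can still lie within the allowance; taken as it is, the barrier at B3LYP/def2-SVP misses that at B3LYP-D3(BJ)/def2-SVP by 0.3 kcal/mol; this step is itself among the 96 steps counted.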